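`CC(=O)[C:4]#[N+:7][O-:2].O=C[CH:1]=[CH2:5]`

On seeing the two structures, the forecaster thought of a ring closure in a single event, with the three-atom unit C4, N7 and O2 adding across the alkene carbons C1 and C5. The forecaster reasoned that nothing has to be cut outright. The cost would therefore lie in bending both molecules toward the shape they need, and the forecaster expected some of that cost to be paid back by overlap between the ends as they approach.

The forecaster argued that the acetyl group draws electron density away from C4, and it thought that this would leave O2 as the nucleophilic end. On the alkene, the forecaster judged that the formyl group would make C5 the poorer carbon and C1 the richer one. The forecaster concluded that the pairing of O2 with C5 and of C4 with C1 should join suitable ends, so the two new contacts were expected to differ only slightly in length. The carbon-oxygen contact was expected to be the slightly longer of the two, since the forecaster thought that such bonds tend to trail the carbon-carbon one.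

As for the height of the climb, the forecaster reasoned that two molecules both short of electrons would have no especially small frontier gap, so the barrier should be middling. The forecaster also pictured the forming distances as still long against the final ring bonds and the reaction as clearly exothermic, and it inferred that the top of the climb would come early.

Now the structures themselves, and then the computed result. To fix names, partner A is `CC(=O)[C:4]#[N+:7][O-:2]`, which bears O2, C4 and N7, and partner B is `[CH2:5]=[CH:1]C=O`, which bears C1 and C5. The whole change reads `CC(=O)[C:4]#[N+:7][O-:2].O=C[CH:1]=[CH2:5]>>CC(=O)[C:4]1=[N:7][O:2][CH2:5][C@H:1]1C=O`. In the drawing, C4-C1 forms and O2-C5 forms, and the outcome is a five-membered ring in `CC(=O)[C:4]1=[N:7][O:2][CH2:5][C@H:1]1C=O`, with the acetyl group still attached to C4 and the formyl group still attached to C1. The drawn triple bond C4-N7 drops to a double bond, and C1-C5 drops to a single bond.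

The first thing a bench chemist wants to see is the geometry at the top of the climb. There the reacting atoms form a ring of five, and the optimised structure has C4-C1 at 2.22 Å at the transition state. The forecast of 2.25 Å for C4-C1 was 0.03 Å too long, which counts as a hit. For reference, this same contact ends as C4-C1 at 1.53 Å at the product end of the path. Across the ring, the carbon-oxygen contact appears as O2-C5 at 2.18 Å at the transition state. On this second distance, the forecast of 2.30 Å for O2-C5 was 0.12 Å too long, which counts as a hit. The finished ring has O2-C5 at 1.45 Å at the product end of the path. The motion that carries the system over the top belongs to a single imaginary frequency of 393i cm-1.

Next comes the energy question. For everything quoted below, the level is ωB97M-V/def2-TZVP//B3LYP-D3(BJ)/def2-SVP in the gas phase and the energies are given in electronic energy, unless something else is named; a barrier is counted from the complex of the two partners. What each molecule pays to reach its bent shape can be read separately: the electronic distortion energy of partner B at B3LYP-D3(BJ)/def2-SVP in the gas phase, 4.7 kcal/mol, is smaller than that of partner A, 19.3 kcal/mol. Set against that cost is an electronic interaction energy of -18.5 kcal/mol between the two distorted partners at the transition state at B3LYP-D3(BJ)/def2-SVP in the gas phase. On the orbital side, the gap from the HOMO of partner B to the LUMO of partner A at B3LYP-D3(BJ)/def2-SVP, 4.9 eV, is smaller than the gap from the HOMO of partner A to the LUMO of partner B at B3LYP-D3(BJ)/def2-SVP, 5.7 eV. As one figure for the climb, the calculation finds a barrier of 5.4 kcal/mol in electronic energy above the separated molecules at B3LYP-D3(BJ)/def2-SVP in the gas phase. Beyond the top lies a reaction energy in electronic energy between the minima at the two ends of the path at ωB97M-V/def2-TZVP//B3LYP-D3(BJ)/def2-SVP in the gas phase that comes to -37.4 kcal/mol. The other figure for the climb comes out as a barrier of 15.7 kcal/mol in electronic energy above the complex of the two partners at ωB97M-V/def2-TZVP//B3LYP-D3(BJ)/def2-SVP in the gas phase. The blind forecast of 14.0 kcal/mol for the barrier in electronic energy above the complex of the two partners at ωB97M-V/def2-TZVP//B3LYP-D3(BJ)/def2-SVP in the gas phase was 1.7 kcal/mol too low, which counts as a hit.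

What remains is how far the bonding has moved when the top is reached. A word on definitions: charges are IAO charges and bond orders are Wiberg bond orders in the IAO basis, at B3LYP-D3(BJ)/def2-SVP. For the two new contacts, the bond order of C4-C1 at the transition state, 0.29, and that of O2-C5, 0.29, are about the same. The three other bonds of the ring show C4-N7 with a bond order of 2.06 at the transition state, C1-C5 with a bond order of 1.55 and N7-O2 with a bond order of 1.44. In terms of progress, on average the two forming bonds stand at 30% of their change in bond order. Regarding the course of the path, along the path the bonds change in one stage. Concerning the position of the top along that path, the blind forecast that the transition state would be early holds: the transition state is early.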